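`CO[C:3]1=[CH:8][C:5](=O)[C@@H:7]1CC#N>>CO/[C:3]([CH:8]=[C:5]=O)=[CH:7]/CC#N`

`CO[C:3]1=[CH:8][C:5](=O)[C@@H:7]1C(F)(F)F>>CO/[C:3]([CH:8]=[C:5]=O)=[CH:7]/C(F)(F)F`

Read from left to right, both reactions drawn here are of one class: each is an electrocyclic ring opening of a cyclobutenone to a vinylketene.

The single change between the two structures is the group on C7: a cyanomethyl group in the cyanomethyl member, a trifluoromethyl group in the trifluoromethyl member. All else in the two reactants is drawn alike. Each reactant is a cyclobutenone whose ring of four carbons runs through C3, C8, C5 and C7. C3 carries a methoxy group and is double-bonded to C8, which carries one hydrogen. C5 is the carbonyl carbon. C7 is a stereocentre, bonded to C5, to C3, to one hydrogen and to the varied group. In both members C5-C7 breaks, and this is the one bond drawn as breaking. No new bond forms between atoms that were apart. C3-C7 rises to a double bond, C8-C3 drops to a single bond, and C5-C8 rises to a double bond. The varied group sits directly on C7, an atom of the breaking bond; in the cyanomethyl member the cyano group stands on the methylene attached to C7. Each product is an open-chain vinylketene: the ketene unit spans C5 and C8, the alkene spans C3 and C7, the methoxy group stays on C3, and the varied group stays on C7.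

Every barrier below is an electronic energy in the gas phase; two barriers that lie 1.0 kcal/mol or less apart count as too close to call; both levels are asked on one set of geometries, optimised at B3LYP-D3(BJ)/def2-SVP; either member's barrier starts from the reactant at its lowest located minimum. At M06-2X/def2-TZVP, the cyanomethyl member has a barrier of 29.6 kcal/mol and the trifluoromethyl member one of 26.0 kcal/mol: the two lie 3.6 kcal/mol apart, and the trifluoromethyl member has the lower barrier. The barriers at ωB97M-V/def2-TZVP are 30.3 kcal/mol for the cyanomethyl member and 26.2 kcal/mol for the trifluoromethyl member; the trifluoromethyl member's is the lower by 4.1 kcal/mol. From M06-2X/def2-TZVP to ωB97M-V/def2-TZVP the cyanomethyl member's barrier moves by +0.7 kcal/mol and the trifluoromethyl member's by +0.2 kcal/mol; taken as the trifluoromethyl member's barrier less the cyanomethyl member's, the gap is -3.6 kcal/mol at M06-2X/def2-TZVP and -4.1 kcal/mol at ωB97M-V/def2-TZVP, a move of 0.5 kcal/mol. Over 350 counted pairs, made of 307 reactions of this class, a barrier's move has a median size of 0.8 kcal/mol, a gap's move one of 0.2 kcal/mol, and eight of ten gaps move by no more than 0.4 kcal/mol; 223 of the pairs have a gap that is called at M06-2X/def2-TZVP: at ωB97M-V/def2-TZVP the order is kept in 205 of these, turned round in none and too close to call in 18; this pair is among those counted. If a further pair of this class is in question, what the gap is at M06-2X/def2-TZVP serves as the estimate at ωB97M-V/def2-TZVP, and 0.4 kcal/mol is what eight of ten keep within; the barriers themselves move at least twice as far: 0.8 kcal/mol in the median against 0.2 kcal/mol; these numbers leave aside how near either level comes to the truth. This pair's gap moves by 0.5 kcal/mol, beyond the 0.4 kcal/mol that eight of ten keep; the trifluoromethyl member has the lower barrier at M06-2X/def2-TZVP and at ωB97M-V/def2-TZVP alike: the order holds.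

How often such an estimate holds was counted on some computed cases of the class; for further cases it may hold less often.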